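The reaction `[CH:1]#[N+:3][O-:5].[CH2:2]=[O:9]>>[CH:1]1=[N:3][O:5][CH2:2][O:9]1` has to make two bonds, C1-O9 and O5-C2, and to give up one bond each of the C1-N3 triple bond and the O9-C2 double bond. The step drawn here, read from left to right, is a 1,3-dipolar cycloaddition of a nitrile oxide to a carbonyl group. The nitrile oxide `[CH:1]#[N+:3][O-:5]` is the parent one: C1 bears one hydrogen, N3 the formal positive charge and O5 the formal negative charge. The carbonyl partner `[CH2:2]=[O:9]` is formaldehyde, whose C2 bears two hydrogens. In the product `[CH:1]1=[N:3][O:5][CH2:2][O:9]1` the new bonds close a five-membered ring of C1, N3, O5, C2 and O9: C1 now bears O9, its hydrogen and a double bond to N3, C2 stands between O5 and O9 with its two hydrogens, and N3 and O5 are neutral. Both barriers are electronic energies in the gas phase, counted from the separated molecules, on geometries from B3LYP-D3(BJ)/def2-SVP. Between B3LYP-D3(BJ)/def2-SVP and ωB97M-V/def2-TZVP this step's barrier moves by +1.5 kcal/mol: from 11.7 kcal/mol to 13.2 kcal/mol. That move has a median of +2.2 kcal/mol in its class (69 steps computed alike) and runs from +1.5 kcal/mol to +3.0 kcal/mol in eight of ten: this step lies at the lower edge of that span. The barrier at ωB97M-V/def2-TZVP of a next step computed alike is estimated by its barrier at B3LYP-D3(BJ)/def2-SVP with the class's median added, give or take 0.8 kcal/mol: the sum lay that near in eight of ten or more of the steps counted. Taken as it is, this step's barrier at B3LYP-D3(BJ)/def2-SVP misses the one at ωB97M-V/def2-TZVP by 1.5 kcal/mol; the class's median added gives a sum of 13.9 kcal/mol, 0.7 kcal/mol away: within the allowance. The 69 steps counted include this step.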